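`Fc1c(F)c(F)c([C:5]#[N+:2][CH2-:8])c(F)c1F.CCN(C)[C:4]#[N:9]`

Look at the group on C5: that is the one thing we change today. In one reaction C5 carries pentafluorophenyl, a benzene ring with five fluorine atoms; in the other it carries methoxymethyl. Here are the two partners with their labels: `Fc1c(F)c(F)c([C:5]#[N+:2][CH2-:8])c(F)c1F` and `COC[C:5]#[N+:2][CH2-:8]`. Each of them meets the same molecule, `CCN(C)[C:4]#[N:9]`.

Now read the whole reaction for the pentafluorophenyl member: `Fc1c(F)c(F)c([C:5]#[N+:2][CH2-:8])c(F)c1F.CCN(C)[C:4]#[N:9]>>CCN(C)[C:4]1=[N:9][CH2:8][N:2]=[C:5]1c1c(F)c(F)c(F)c(F)c1F`. What do you see? Two bonds form, C5-C4 and C8-N9. The product, `CCN(C)C1=NCN=C1c1c(F)c(F)c(F)c(F)c1F`, has a five-membered ring. The methoxymethyl member is drawn the same way, with its own group in that position.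

Where does the change sit relative to the reacting atoms? Directly on one of them: C5 is an end of the new bond C5-C4. That leaves you with some open questions. What happens to the barrier? What do you find at each transition state, bond by bond and atom by atom? And where does the step end?

Start with the barrier. Here the level is ωB97M-V/def2-TZVP//B3LYP-D3(BJ)/def2-SVP in the gas phase, energies are told in electronic energy and a barrier is measured from the separated molecules, save where something else is named. Going across the pair, from the pentafluorophenyl member to the methoxymethyl member the barrier in electronic energy above the separated molecules at ωB97M-V/def2-TZVP//B3LYP-D3(BJ)/def2-SVP in the gas phase goes up by 1.2 kcal/mol, from 7.1 kcal/mol to 8.3 kcal/mol.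

Next, the transition states, one member at a time. By bond order is meant the Wiberg bond order in the IAO basis, by charge the IAO charge, at B3LYP-D3(BJ)/def2-SVP. Which new bond has come further in the member with the fluorinated ring? At the transition state of the pentafluorophenyl member, C8-N9 and C5-C4 are about equally far along. And with methoxymethyl on C5? C5-C4 and C8-N9 are about equally far along at the transition state of the methoxymethyl member.

Now set the two side by side, starting from C5-C4, the bond on the atom that bears the group, and going on to C8-N9 and the atoms around them. The two members are about the same in the share of its change in bond order that C5-C4 has made, the share of its change in bond order that C8-N9 has made, the charge on C5, the charge on C4 and the charge on N9, all at the transition state. That list leaves out one reacting atom, C8, at the far end of the chain from the group. There you find a charge of -0.10 e on C8 at the transition state of the pentafluorophenyl member, and a charge of -0.12 e on C8 at the transition state of the methoxymethyl member.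

How far along the path do these saddle points stand? The transition state is early in both members. Where does the step end? The reaction energy in electronic energy between the separate, relaxed molecules of the two sides at ωB97M-V/def2-TZVP//B3LYP-D3(BJ)/def2-SVP in the gas phase for the pentafluorophenyl member, -71.4 kcal/mol, and that for the methoxymethyl member, -71.7 kcal/mol, are about the same.

And the same two barriers, taken from the geometry calculation? The barrier in electronic energy above the separated molecules at B3LYP-D3(BJ)/def2-SVP in the gas phase for the pentafluorophenyl member, 5.1 kcal/mol, is lower than that for the methoxymethyl member, 6.2 kcal/mol.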